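`CO[c:7]1nc[cH:5][n:2][n:8]1.CC(=O)OCC[C:1]#[CH:3]`

Note to self: C7-C1 and C5-C3 have to be made and C7-N8 and N2-C5 have to be broken in `CO[c:7]1nc[cH:5][n:2][n:8]1.CC(=O)OCC[C:1]#[CH:3]>>CO[c:7]1nc[cH:5][cH:3][c:1]1CCOC(C)=O.[N:2]#[N:8]`.

As drawn, from left to right, this step is a Diels-Alder reaction of a triazine or pyridazine with an alkyne in which dinitrogen leaves in the same kinetic step. From the saddle point the path followed at this level leads down to the aromatic ring and dinitrogen and passes the bicyclic adduct's geometry without stopping at a minimum.

Take the triazine `CO[c:7]1nc[cH:5][n:2][n:8]1` first. It is a six-membered ring of three carbons and three nitrogens. C7 carries the methoxy group and C5 carries a hydrogen. Going round the ring, C7 and C5 are joined through N8 and N2 on one side, and through an unlabelled nitrogen and an unlabelled carbon on the other. The unlabelled nitrogen is bonded to C7, and the unlabelled carbon to C5.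

The alkyne `CC(=O)OCC[C:1]#[CH:3]` is terminal, with C1-C3 as its triple bond. C3 carries a hydrogen, and C1 carries a chain of two methylene groups ending in the acetate ester. The pairing is fixed by the drawing: the methoxy-bearing C7 meets the chain-bearing C1, and the hydrogen-bearing C5 meets the hydrogen-bearing C3.

What is new in `CO[c:7]1nc[cH:5][cH:3][c:1]1CCOC(C)=O` is a pyridine ring, with the unlabelled nitrogen as its one ring nitrogen. The methoxy group on C7 and the chain on C1 now stand on neighbouring ring carbons, and C3 and C5, each with its hydrogen, are neighbours too. C1-C3 is a ring bond there. N2 and N8 come away as `[N:2]#[N:8]`, with N8-N2 as its triple bond.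

Electronic energies in the gas phase, barriers from the separated molecules; both levels on geometries from B3LYP-D3(BJ)/def2-SVP. This step's barrier reads 18.2 kcal/mol at B3LYP-D3(BJ)/def2-SVP and 24.7 kcal/mol at ωB97M-V/def2-TZVP, a move by +6.5 kcal/mol. In its class 296 steps are computed alike, median move +4.1 kcal/mol; the middle eight tenths reach from +3.0 kcal/mol to +6.4 kcal/mol: this step lies over the upper end of that span. On a next step computed alike the B3LYP-D3(BJ)/def2-SVP barrier and the class's median together estimate the barrier that ωB97M-V/def2-TZVP would give, allowance 2.3 kcal/mol: of the steps counted, eight of ten or more bear that out. Before anything is added, this step's two barriers stand 6.5 kcal/mol apart; the median puts the sum at 22.3 kcal/mol, a distance of 2.4 kcal/mol: outside the allowance. This step is one of the 296 steps counted.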